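Take the reaction as drawn, and you can read a good deal off it: `c1c(cc2C[C@@H](CCc2c1)CC(O)=O)NC(c1ccc(cc1)/C(N)=N/C[C:7]#[CH:9])=O.c1c(OC)ccc([N:5]=[N+:6]=[N-:4])c1>>c1(-[n:5]2[c:7]([cH:9][n:4][n:6]2)C/N=C(/c2ccc(C(=O)Nc3ccc4CC[C@@H](CC(=O)O)Cc4c3)cc2)N)ccc(cc1)OC`. Look at the reacting atoms in turn. C9 is the terminal alkyne carbon, and you can see that it bears one hydrogen. C7, its partner in the triple bond, carries a methylene group, and that methylene is joined to the imine nitrogen of an amidine unit. Beyond the amidine carbon come a benzene ring, an amide and a fused ring system with a carboxylic acid group. Now the other molecule. N5 bears the para-methoxyphenyl ring, N6 is the central azide nitrogen with a formal positive charge, and N4 is the terminal one with a formal negative charge.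

Read left to right, the step is a cycloaddition of an azide to a terminal alkyne that gives the 1,5-triazole. Which bonds are new? C9-N4 and C7-N5 form. The product carries a five-membered ring, with the anisyl ring on one of its nitrogens and the methylene group on the neighbouring carbon.

A word on terms: the charges and the Wiberg bond orders are those of GFN2-xTB. So what do you want to know? How long are the new bonds at the transition state, and are they equal? What do the alkyne and the azide look like there? Which partner gives up charge? Behind energies and structures stands a neural network potential, OrbMol v2. The potential aims to copy ωB97M-V/def2-TZVPD. Energies and geometries both carry a correction from a small network trained on similar steps at the potential's target DFT level.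

Lengths come first. C9-N4 at the transition state, 2.05 Å, is shorter than C7-N5, 2.20 Å. Compare the optimised product, which has a C9-N4 length of 1.36 Å in the path's last minimum and C7-N5 at 1.36 Å at the end of the path.

Now return to the saddle point and its bond orders. The new bonds show C9-N4 with a bond order of 0.32 at the saddle point and C7-N5 with a bond order of 0.23. The alkyne has C9-C7 with a bond order of 2.55, and the azide has N5-N6 with a bond order of 1.45 and N6-N4 with a bond order of 2.03.

And the charge? Here the substrate has given up electron density at the transition state, and the anisyl azide has taken up electron density at the transition state.

How high is the step, then? Note that energies are gas-phase electronic energy, counted from the partners' complex. The calculation gives this step a 24.2 kcal/mol barrier. One conformer and arrangement of the partners was followed, and a lower one may exist.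

And what about the product side? For the whole step you have a reaction energy that comes to -63.5 kcal/mol, between the two end minima.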